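Exam question: how high is the barrier of the step `C[Si](C)(C)[CH:8]=[C:9]=O.CC(C)[CH:7]=[O:3]>>CC(C)[C@H:7]1[C@H:8]([Si](C)(C)C)[C:9](=O)[O:3]1`, and what does that number depend on?

Start with the structures. C8 bears the trimethylsilyl group and a hydrogen, and it is double-bonded to C9, the ketene carbon that carries the carbonyl oxygen. C7 is the aldehyde carbon; it bears the isopropyl group and a hydrogen, and it is double-bonded to O3. On the way to the product the bonds C8-C7 and C9-O3 form, and C8-C9 and C7-O3 each drop to a single bond. The product `CC(C)[C@@H]1OC(=O)[C@H]1[Si](C)(C)C` contains a four-membered ring. As drawn, from left to right, this step is a [2+2] cycloaddition of a ketene with a carbonyl compound to a beta-lactone.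

From the structures one would expect O3 to attack C9 and C8 to bond to C7 in a transition state with separated charges. The forecaster expected the silyl group to lower the barrier. It mistook the isopropyl and silyl groups for cis, though they are trans in the drawn product, and expected that supposed cis placing to raise the barrier a little. The forecaster reasoned that a gas-phase transition state with such charges would keep the barrier high. The forecaster reasoned that trading two pi bonds for two sigma bonds would release much energy, but it expected the four-membered ring to take back a large share of that gain.

For the numbers that follow, energies are given in electronic energy at ωB97M-V/def2-TZVP//B3LYP-D3(BJ)/def2-SVP in the gas phase, unless something else is named, and a barrier is counted from the separated molecules. The calculation finds a barrier in electronic energy above the separated molecules at ωB97M-V/def2-TZVP//B3LYP-D3(BJ)/def2-SVP in the gas phase that comes to 29.6 kcal/mol. Concerning this height, the blind forecast of 27.0 kcal/mol for the barrier in electronic energy above the separated molecules at ωB97M-V/def2-TZVP//B3LYP-D3(BJ)/def2-SVP in the gas phase was 2.6 kcal/mol too low.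

The next question is where the count begins. Starting from the complex instead, the saddle point stands at a barrier in electronic energy above the complex of the two partners at ωB97M-V/def2-TZVP//B3LYP-D3(BJ)/def2-SVP in the gas phase that comes to 33.3 kcal/mol. Counted from the complex of the two partners the barrier in electronic energy at B3LYP-D3(BJ)/def2-SVP in the gas phase is 5.5 kcal/mol higher than counted from the separated molecules. One caution: in a basis of this size each partner borrows the other's basis functions once the two are close, which lowers the complex and the transition state by a few kcal/mol against the separated molecules (basis-set superposition).

The level of theory is the next thing to vary. On the geometries optimised at B3LYP-D3(BJ)/def2-SVP, the saddle point's and those of the minima on both sides, the barrier in electronic energy above the separated molecules in the gas phase comes to 25.9 kcal/mol at B3LYP-D3(BJ)/def2-SVP, 28.9 kcal/mol at B3LYP-D3(BJ)/def2-TZVP, 31.1 kcal/mol at M06-2X/6-311+G(d,p), 31.3 kcal/mol at ωB97X-D/def2-TZVP and 29.6 kcal/mol at ωB97M-V/def2-TZVP. Three of these levels can now be set beside the level of the geometry, one at a time. First, set against B3LYP-D3(BJ)/def2-SVP, B3LYP-D3(BJ)/def2-TZVP//B3LYP-D3(BJ)/def2-SVP raises the barrier, counted from the separated molecules, by 3.0 kcal/mol, both in electronic energy in the gas phase. Next, set against B3LYP-D3(BJ)/def2-SVP, M06-2X/6-311+G(d,p)//B3LYP-D3(BJ)/def2-SVP raises the barrier, counted from the separated molecules, by 5.2 kcal/mol, both in electronic energy in the gas phase. Then, set against B3LYP-D3(BJ)/def2-SVP, ωB97X-D/def2-TZVP//B3LYP-D3(BJ)/def2-SVP raises the barrier, counted from the separated molecules, by 5.4 kcal/mol, both in electronic energy in the gas phase.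

The medium comes last, through four continuum settings. Going from the gas phase to a conductor-like polarizable continuum model of acetonitrile at B3LYP-D3(BJ)/def2-SVP, in electronic energy, moves the barrier, counted from the separated molecules, by 0.5 kcal/mol, which counts as about the same, and going from the gas phase to the SMD (solvation model based on density) continuum model of acetonitrile at B3LYP-D3(BJ)/def2-SVP, in electronic energy, moves the barrier, counted from the separated molecules, by 0.1 kcal/mol, which counts as about the same. Going from the gas phase to a conductor-like polarizable continuum model of toluene at B3LYP-D3(BJ)/def2-SVP, in electronic energy, moves the barrier, counted from the separated molecules, by 0.3 kcal/mol, which counts as about the same, and going from the gas phase to the SMD (solvation model based on density) continuum model of toluene at B3LYP-D3(BJ)/def2-SVP, in electronic energy, moves the barrier, counted from the separated molecules, by 0.4 kcal/mol, which counts as about the same.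

What remains is where the step leads. The path ends with a reaction energy of -23.1 kcal/mol in electronic energy between the minima at the two ends of the path at ωB97M-V/def2-TZVP//B3LYP-D3(BJ)/def2-SVP in the gas phase. The geometry's own level gives a reaction energy of -21.3 kcal/mol in electronic energy between the minima at the two ends of the path at B3LYP-D3(BJ)/def2-SVP in the gas phase. The separated molecules show a reaction energy of -26.8 kcal/mol in electronic energy between the separate, relaxed molecules of the two sides at ωB97M-V/def2-TZVP//B3LYP-D3(BJ)/def2-SVP in the gas phase. The blind forecast of -20.0 kcal/mol for the reaction energy in electronic energy between the separate, relaxed molecules of the two sides at ωB97M-V/def2-TZVP//B3LYP-D3(BJ)/def2-SVP in the gas phase was 6.8 kcal/mol too high.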